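Which groups sit on the reacting atoms? The reaction as drawn is `CC(=O)[N:1]=[S@@:9](C#N)[CH2:4][C:8](C)=[CH2:5]>>CC(=O)[N:1]([CH2:5][C:8](C)=[CH2:4])[S:9]C#N`. An acetyl group sits on N1, and a cyano group sits on S9. A methyl group sits on C8, the carbon between the methylene C4 and the alkene end C5. As drawn, from left to right, this step is a [2,3] rearrangement of an allyl sulfilimine to an N-allyl sulfenamide.

What must change? C5-N1 forms and C4-S9 breaks in the same step, while C8-C4 rises to a double bond and C5-C8 and N1-S9 drop to single bonds.

What should the structures alone lead one to expect? The forecaster reasoned that the acetyl group would leave N1 a soft nucleophile for attack on C5. It reasoned that the cyano group should weaken C4-S9. The forecaster thought that the methyl group on C8 should ease the barrier slightly. For the whole step, the forecaster judged the sulfur-nitrogen ylide bond of the reactant to be weak and polar. It expected an ordinary carbon-nitrogen bond in a tertiary amide and a two-coordinate sulfur to release energy.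

How high is the saddle point, then, and measured how? What follows is electronic energy at ωB97M-V/def2-TZVP on geometries from B3LYP-D3(BJ)/def2-SVP in the gas phase, with each barrier counted from the reactant at its lowest located minimum, wherever nothing else is named. For the height of the saddle point, the calculation finds a barrier that comes to 18.7 kcal/mol in electronic energy above the reactant at its lowest located minimum at ωB97M-V/def2-TZVP//B3LYP-D3(BJ)/def2-SVP in the gas phase. The blind forecast of 17.0 kcal/mol for the barrier in electronic energy above the reactant at its lowest located minimum at ωB97M-V/def2-TZVP//B3LYP-D3(BJ)/def2-SVP in the gas phase turned out 1.7 kcal/mol too low, which counts as a hit.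

But is a bare electronic energy the only barrier worth asking about? Once zero-point energy enters, the saddle point stands at a barrier that comes to 17.6 kcal/mol in electronic energy with zero-point energy above the reactant at its lowest located minimum at ωB97M-V/def2-TZVP//B3LYP-D3(BJ)/def2-SVP in the gas phase. Enthalpy brings a barrier that comes to 17.6 kcal/mol in enthalpy above the reactant at its lowest located minimum at ωB97M-V/def2-TZVP//B3LYP-D3(BJ)/def2-SVP in the gas phase.

What of free energy? The harmonic treatment gives a barrier that comes to 17.4 kcal/mol in free energy (harmonic, 1 atm) above the reactant at its lowest located minimum at ωB97M-V/def2-TZVP//B3LYP-D3(BJ)/def2-SVP in the gas phase. Handling the low modes after Grimme gives a barrier that comes to 17.6 kcal/mol in free energy (low modes after Grimme, 1 atm) above the reactant at its lowest located minimum at ωB97M-V/def2-TZVP//B3LYP-D3(BJ)/def2-SVP in the gas phase.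

One more choice remains to be checked. The standard state of a free energy for a dissolved species is the fixed reference concentration to which every species is referred, in place of a reference pressure. On that footing the harmonic treatment gives a barrier that comes to 17.4 kcal/mol in free energy (harmonic, 1 M) above the reactant at its lowest located minimum at ωB97M-V/def2-TZVP//B3LYP-D3(BJ)/def2-SVP in the gas phase. The Grimme treatment gives a barrier that comes to 17.6 kcal/mol in free energy (low modes after Grimme, 1 M) above the reactant at its lowest located minimum at ωB97M-V/def2-TZVP//B3LYP-D3(BJ)/def2-SVP in the gas phase.

Where does the step lead? The path ends with a reaction energy of -35.9 kcal/mol in electronic energy between the minima at the two ends of the path at B3LYP-D3(BJ)/def2-SVP in the gas phase. The better-founded energies give a reaction energy of -28.6 kcal/mol in electronic energy between the minima at the two ends of the path at ωB97M-V/def2-TZVP//B3LYP-D3(BJ)/def2-SVP in the gas phase. The separate minima give a reaction energy of -31.9 kcal/mol in electronic energy between the reactant and the product, each at its lowest located minimum at ωB97M-V/def2-TZVP//B3LYP-D3(BJ)/def2-SVP in the gas phase. The blind forecast of -22.0 kcal/mol for the reaction energy in electronic energy between the reactant and the product, each at its lowest located minimum at ωB97M-V/def2-TZVP//B3LYP-D3(BJ)/def2-SVP in the gas phase turned out 9.9 kcal/mol too high.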